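What happens, bond by bond, in this reaction: `COC(=O)[C:4](C#N)=[N+:3]=[N-:1].C[Se][CH:7]=[CH2:6]>>COC(=O)[C@@:4]1(C#N)[N:3]=[N:1][CH2:6][C@H:7]1[Se]C`?

Start with the groups at the reacting atoms. In `COC(=O)[C:4](C#N)=[N+:3]=[N-:1]`, C4 carries a methyl ester group and a cyano group, and it is doubly bonded to N3, which in turn is doubly bonded to the terminal N1; N3 has a formal plus charge and N1 a formal minus charge. In `[CH2:6]=[CH:7][Se]C`, C7 carries a hydrogen and a methylseleno group, bound through selenium, and it is doubly bonded to C6, a methylene end. The step drawn here, read from left to right, is a 1,3-dipolar cycloaddition of a diazo compound to an alkene.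

The product `COC(=O)[C@@:4]1(C#N)[N:3]=[N:1][CH2:6][C@H:7]1[Se]C` is one molecule, a ring of five atoms: C4, N3, N1, C6 and C7. Two bonds are new in it: C4-C7 joins the carbon of the diazo compound to the alkene carbon that bears selenium, and N1-C6 closes the ring. C4-N3 drops to a single bond, and C7-C6 drops to a single bond. The double bond of the ring lies between N3 and N1, and neither nitrogen carries a formal charge on this side. C4 and C7 are stereocentres, each drawn with a set configuration.

The energies are electronic, in the gas phase; by reaction energy is meant the difference between the separate, relaxed molecules of the two sides; the two levels differ in how the energy is computed, not in the structures: the geometries are those of B3LYP-D3(BJ)/def2-SVP. At B3LYP/def2-SVP this step's reaction energy is -12.7 kcal/mol; at B3LYP-D3(BJ)/def2-SVP it is -23.1 kcal/mol; that is a shift of -10.4 kcal/mol. Over 719 counted steps of this class, shifts run from -9.7 kcal/mol to -6.3 kcal/mol in eight cases of ten, with a median of -7.8 kcal/mol; this step, one of those counted, lies under that span. As to a further step of the class, take 7.8 kcal/mol off its reaction energy at B3LYP/def2-SVP to estimate the one at B3LYP-D3(BJ)/def2-SVP, usually to within 1.9 kcal/mol (how far that span reaches from its median); what the margin covers is the shift's spread among the counted steps, not the error of either level. Worked on this step, -12.7 kcal/mol less 7.8 kcal/mol makes -20.5 kcal/mol, against -23.1 kcal/mol at B3LYP-D3(BJ)/def2-SVP; the two values lie 2.6 kcal/mol apart, outside the margin.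

How often such an estimate holds was counted on some computed cases of the class; for further cases it may hold less often.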